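Two bonds have to be made in `C[C:1]([CH:5]=[CH2:4])=[CH2:3].O=C1C=CC(=O)[CH:9]=[C:2]1Br>>C[C:1]1=[CH:5][CH2:4][C@@H:9]2C(=O)C=CC(=O)[C@:2]2(Br)[CH2:3]1`: C4-C9 and C3-C2. Nothing on the drawing has to break outright, yet the double bonds C4-C5, C1-C3 and C9-C2 each drop to a single bond, and C5-C1 rises to a double bond. As drawn, from left to right, this step is a Diels-Alder reaction. What else can you read off the drawing? The bromine stays on C2, the methyl group stays on C1, and the product holds a new ring of six atoms: C1, C5, C4, C9, C2 and C3.

What lies between the two sides? A saddle point, where the reacting atoms form a ring of six atoms, exo in shape. That saddle point and the minima on both sides were optimised at B3LYP-D3(BJ)/def2-SVP, and every other level you meet today is a single point on those structures. Two questions are open. How high is the barrier? And how far does that number differ from level to level?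

What follows is electronic energy at B3LYP-D3(BJ)/def2-SVP in the gas phase wherever nothing else is named, with each barrier counted from the separated molecules. The calculation gives a 10.1 kcal/mol barrier in electronic energy above the separated molecules at B3LYP-D3(BJ)/def2-SVP in the gas phase. With it comes a reaction energy of -46.3 kcal/mol in electronic energy between the separate, relaxed molecules of the two sides at B3LYP-D3(BJ)/def2-SVP in the gas phase.

Now change the basis set and nothing else. What do you get? You get a 9.5 kcal/mol barrier in electronic energy above the separated molecules at B3LYP-D3(BJ)/6-31G(d)//B3LYP-D3(BJ)/def2-SVP in the gas phase. Beside it stands a reaction energy of -45.6 kcal/mol in electronic energy between the separate, relaxed molecules of the two sides at B3LYP-D3(BJ)/6-31G(d)//B3LYP-D3(BJ)/def2-SVP in the gas phase. Set against B3LYP-D3(BJ)/def2-SVP, B3LYP-D3(BJ)/6-31G(d)//B3LYP-D3(BJ)/def2-SVP moves the barrier, counted from the separated molecules, by 0.6 kcal/mol, which counts as about the same, both in electronic energy in the gas phase.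

Keep that basis set and change the functional. What now? Here the step has a 12.9 kcal/mol barrier in electronic energy above the separated molecules at M06-2X/6-31G(d)//B3LYP-D3(BJ)/def2-SVP in the gas phase. With it comes a reaction energy of -50.9 kcal/mol in electronic energy between the separate, relaxed molecules of the two sides at M06-2X/6-31G(d)//B3LYP-D3(BJ)/def2-SVP in the gas phase. Set against B3LYP-D3(BJ)/def2-SVP, M06-2X/6-31G(d)//B3LYP-D3(BJ)/def2-SVP raises the barrier, counted from the separated molecules, by 2.8 kcal/mol, both in electronic energy in the gas phase.

Next, return to the basis set of the optimisation and take a third functional. You now have an 8.1 kcal/mol barrier in electronic energy above the separated molecules at PBE0-D3(BJ)/def2-SVP//B3LYP-D3(BJ)/def2-SVP in the gas phase. Beside it stands a reaction energy of -56.3 kcal/mol in electronic energy between the separate, relaxed molecules of the two sides at PBE0-D3(BJ)/def2-SVP//B3LYP-D3(BJ)/def2-SVP in the gas phase. Set against B3LYP-D3(BJ)/def2-SVP, PBE0-D3(BJ)/def2-SVP//B3LYP-D3(BJ)/def2-SVP lowers the barrier, counted from the separated molecules, by 2.0 kcal/mol, both in electronic energy in the gas phase.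

Hold that functional and change the basis set once again. Here you find an 11.0 kcal/mol barrier in electronic energy above the separated molecules at PBE0-D3(BJ)/def2-TZVP//B3LYP-D3(BJ)/def2-SVP in the gas phase. With it comes a reaction energy of -49.0 kcal/mol in electronic energy between the separate, relaxed molecules of the two sides at PBE0-D3(BJ)/def2-TZVP//B3LYP-D3(BJ)/def2-SVP in the gas phase. Set against B3LYP-D3(BJ)/def2-SVP, PBE0-D3(BJ)/def2-TZVP//B3LYP-D3(BJ)/def2-SVP moves the barrier, counted from the separated molecules, by 0.9 kcal/mol, which counts as about the same, both in electronic energy in the gas phase.

One further functional remains, on that same basis set. What does it give? You get a 16.5 kcal/mol barrier in electronic energy above the separated molecules at ωB97M-V/def2-TZVP//B3LYP-D3(BJ)/def2-SVP in the gas phase. Beside it stands a reaction energy of -47.8 kcal/mol in electronic energy between the separate, relaxed molecules of the two sides at ωB97M-V/def2-TZVP//B3LYP-D3(BJ)/def2-SVP in the gas phase. Set against B3LYP-D3(BJ)/def2-SVP, ωB97M-V/def2-TZVP//B3LYP-D3(BJ)/def2-SVP raises the barrier, counted from the separated molecules, by 6.4 kcal/mol, both in electronic energy in the gas phase.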